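What changes in `O=[C:2]=[CH2:1].C1C[CH:6]=[CH:9]O1>>O=[C:2]1[CH2:1][C@H:9]2OCC[C@@H:6]12`, and what should I allow for in its barrier?

As drawn, from left to right, this step is a [2+2] cycloaddition of a ketene with an alkene to a cyclobutanone.

Start with the bonds, then. Two bonds have to be made: C1-C9 forms, and C2-C6 forms. Nothing breaks outright, but two double bonds are given up in part: C1-C2 drops to a single bond, and C6-C9 drops to a single bond.

Now look at what carries those atoms. The first molecule, `[CH2:1]=[C:2]=O`, is the ketene, a chain of three heavy atoms with C1 at one end, C2 in the middle and an oxygen at the other end. C1 is a methylene end with two hydrogens. C2 has no hydrogen at all: it is double-bonded to C1 on one side and to the oxygen on the other. That carbon-oxygen double bond is drawn on both sides of the arrow.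

The second molecule, `[CH:6]1=[CH:9]OCC1`, is the alkene, a five-membered ring of four carbons and one oxygen. Its double bond joins C6 and C9, and each of these carbons has one hydrogen. C9 is bonded directly to the ring oxygen. C6 is bonded to a ring methylene group, and a second methylene group completes the path back to that oxygen.

The product, `O=[C:2]1[CH2:1][C@H:9]2OCC[C@@H:6]12`, has a new four-membered ring of C1, C2, C6 and C9, which shares C6 and C9 with the original five-membered ring. C2 is now a carbonyl carbon, C1 a ring methylene group, and C6 and C9 are stereocentres, each keeping its hydrogen and its bond into the five-membered ring.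

On geometries from B3LYP-D3(BJ)/def2-SVP throughout: electronic energies in the gas phase, with barriers from the separated molecules.

+3.5 kcal/mol: by so much this step's barrier moves from B3LYP-D3(BJ)/def2-SVP, 9.9 kcal/mol, to B3LYP-D3(BJ)/def2-TZVP, 13.4 kcal/mol.

The class's own record, 86 steps computed alike: a median move of +2.9 kcal/mol, eight of ten from +2.0 kcal/mol to +4.0 kcal/mol: this step lies inside that span.

Add the class's median to a barrier at B3LYP-D3(BJ)/def2-SVP: in eight of ten or more of these steps the sum lay within 1.1 kcal/mol of the barrier at B3LYP-D3(BJ)/def2-TZVP; on a next step of the class allow for as much.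

Tried on this step: 12.8 kcal/mol expected, 13.4 kcal/mol found at B3LYP-D3(BJ)/def2-TZVP: off by 0.6 kcal/mol, inside the allowance.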